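`C[C:3](/[CH:9]=[N:4]/c1ccc(-c2ccccn2)cc1)=[N+:8]=[N-:7]`

Start with what sits on the reacting atoms: C3 carries a methyl group and the diazo unit, with N8 as its inner nitrogen and N7 as its terminal one, while the imine nitrogen N4 carries a phenyl ring whose para position holds a pyridine ring: `C[C:3](/[CH:9]=[N:4]/c1ccc(-c2ccccn2)cc1)=[N+:8]=[N-:7]>>C[c:3]1[cH:9][n:4](-c2ccc(-c3ccccn3)cc2)[n:7][n:8]1`. As drawn, from left to right, this step is a ring closure of an alpha-diazoimine to a 1,2,3-triazole. The left side is one open-chain molecule in which a diazo group and an imine share the short chain C3, C9, N4. Its formal charges are a plus on N8 and a minus on N7. The right side is also one molecule, a five-membered ring of three nitrogens and two carbons, and it is drawn with no formal charges. The new bond is N4-N7, which ties the imine nitrogen to the terminal nitrogen of the diazo group and closes the ring. The drawing shows no bond that breaks outright. Written with localised double bonds, the ring has a carbon-carbon double bond, and C9-C3 rises to a double bond. In the same form, N4-C9 drops to a single bond, and so does C3-N8. In the product the aryl group stands on N4, right beside the new bond. The methyl group stands on the ring carbon C3, and C9 is the ring carbon with a hydrogen. Both reaction energies are taken between the minima at the two ends of the path, the reactant side's energy being taken off the product side's; a single level serves throughout, B3LYP-D3(BJ)/def2-SVP in the gas phase, for geometries and harmonic frequencies too; the class is one in which one molecule becomes another. The electronic reaction energy of this step, -21.0 kcal/mol, becomes -18.9 kcal/mol with zero-point energy: the correction amounts to +2.1 kcal/mol. Zero-point energy is what vibrations hold even at absolute zero; no molecule is gained or lost here, so the correction reflects stiffer or softer vibrations, not more or fewer of them. Across all classes, over 550 computed steps in which one molecule becomes another (none larger than 23 non-hydrogen atoms), the median of the corrections is +0.3 kcal/mol and four in five fall between -1.0 kcal/mol and +2.1 kcal/mol; for any such step of a class not counted here the electronic reaction energy stands as the estimate; margin 1.8 kcal/mol. Narrowed to this class (38 counted steps) the median correction is +2.0 kcal/mol and four in five fall between +2.0 kcal/mol and +2.2 kcal/mol; this step's own correction lies inside that range. The finer rule puts the reaction energy with zero-point energy of a further step of the class at its electronic reaction energy plus 2.0 kcal/mol, margin 0.2 kcal/mol, that range's farthest reach from its median; such a margin covers the correction alone and says nothing of how accurate either reaction energy is. Here the rule by the count of molecules leaves -21.0 kcal/mol as it stands, and the calculation gives -18.9 kcal/mol: a gap of 2.1 kcal/mol, outside that rule's margin of 1.8 kcal/mol. By the class's rule the estimate is -21.0 kcal/mol plus 2.0 kcal/mol, or -19.0 kcal/mol: a gap of 0.1 kcal/mol to the computed -18.9 kcal/mol, inside that rule's margin of 0.2 kcal/mol; the nearer estimate is the class's.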